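Which bonds change in this molecule with its three-membered ring, and how high is the barrier of the step?

Let us look at the groups on the reacting atoms in `[H]/N=[C:3](/C)[O:6][CH:1]1C(C)[CH2:8]1>>[H]/N=[C:3](/C)[CH2:8]C(C)[CH:1]=[O:6]`: C3 carries a methyl group and a double bond to a nitrogen that bears one hydrogen, C1 is a ring carbon with one hydrogen, and C8 is a methylene end of the same ring. This step is classed by the bonds that change in it: a carbon-carbon bond forms, a carbon-carbon bond breaks, a carbon-oxygen bond breaks and a carbon-oxygen single bond becomes a double bond; the other members are steps that start from one molecule, taken from two public data sets and computed anew, that share this pattern. For the class it counts which bonds change and which of them share an atom, nothing else in the molecule; no member has more than 10 non-hydrogen atoms.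

The reactant is an imidate: O6 joins C3 to C1, which puts a methyl-substituted cyclopropane ring on the oxygen. The third carbon of that ring bears the methyl group and is bonded to both C1 and C8. Four bonds change in the step. C8-C3 forms and C1-C8 breaks, which opens the three-membered ring. C3-O6 breaks, and C1-O6 rises to a double bond. The product is an open chain with two new features: C1 is now an aldehyde carbon with O6 as its carbonyl oxygen, and C3, an imine carbon, now bears C8 as a methylene group. At the saddle point the reacting atoms C1, O6, C3 and C8 form a ring of four atoms.

The two barriers are taken from the minimum at the reactant end of the path; one level serves throughout, B3LYP-D3(BJ)/def2-SVP in the gas phase, for geometries and harmonic frequencies too; in this class one molecule passes through the saddle point. The zero-point energy is the vibrational energy left at absolute zero; the saddle point's share less the starting point's is added to the electronic barrier. This step has an electronic barrier of 76.4 kcal/mol; with zero-point energy it stands at 73.2 kcal/mol: a correction of -3.2 kcal/mol. Over 101 counted steps of the class: a median correction of -3.2 kcal/mol, -4.4 kcal/mol to -2.2 kcal/mol for four in five; this step's correction lies inside that range. The rule to carry over: electronic barrier less 3.2 kcal/mol gives the barrier with zero-point energy, within 1.2 kcal/mol for at least four in five counted steps. Checked on this step itself: 73.2 kcal/mol from the rule, 73.2 kcal/mol from the calculation, a distance of 0.0 kcal/mol, inside the margin.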